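I start with what is drawn. The alcohol is `C#[C:1][CH:7](C)[OH:8]`, the partner is `O=[C:4]=[O:6]`. C7 is the carbinol carbon. It carries a methyl group, a hydrogen, the hydroxyl oxygen O8 and the alkyne carbon C1. C1 is the inner end of a terminal triple bond. H8 sits on O8. In the other molecule C4 stands between two oxygens, and O6 is one of them.

Now the products: `C[CH:7]=[O:8]` and `C#[C:1][C:4](=O)[OH:6]`. I go through the bonds one at a time. C4-C1 forms. O6-H8 forms. C7-C1 breaks. O8-H8 breaks. C7-O8 rises to a double bond. C4-O6 drops to a single bond. The alkynyl group and the hydroxyl hydrogen both pass from the alcohol to the second molecule. The reacting atoms C1, C4, O6, H8, O8 and C7 close a ring of six atoms at the transition state.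

What would one expect from the structures alone? The forecaster reasoned that a carbon-carbon single bond has to be paid for. It thought that C4 would be a poor acceptor until O6 starts to take up the proton. The forecaster judged that the alkyne and the methyl group could help only somewhat, so a costly climb was expected. On the sequence, the forecaster pictured the proton moving off O8 and so building charge on O8 and C4. That charge should then push the carbon-carbon exchange, so the change at O8-H8 was expected to come before the change at C4-C1. The forecaster argued that the carbon-carbon cleavage must be far along before the system relaxes, so the transition state should be central. It expected one single passage with no plateau.

Now I walk the path. Two conventions come before any number. For the energies, the level is B3LYP-D3(BJ)/def2-SVP in the gas phase and the energies are given in electronic energy, unless something else is named; a barrier is counted from the complex of the two partners. For the bonds, the bond orders are of Wiberg's kind, in the IAO basis.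

I stop near the middle and look at all four bonds of the ring that form or break, the two to carbon and the two to H8. The calculation finds that at 51% of the stretch of the path in which the bonds change the electronic energy at B3LYP-D3(BJ)/def2-SVP in the gas phase is 51.8 kcal/mol above the complex of the two partners, with C4-C1 at 1.71 Å (bond order 0.63), O6-H8 at 1.46 Å (0.22), C7-C1 at 1.83 Å (0.59), O8-H8 at 1.03 Å (0.64).

Where is the top? I note that the transition state lies at 57% of the stretch of the path in which the bonds change. On its position, the blind forecast that the transition state would be central holds: judged by how far the bond changes have come, the transition state is central.

Which bond moves when? I commit to the pair of the new carbon-carbon bond and the old bond to H8. As to the sequence, the forecast that O8-H8 would change before C4-C1 along the path does not hold: along the path C4-C1 changes before O8-H8.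

Is there any pause on the way? The forecast that the path would run in one stage holds: along the path the bonds change in one stage.

Next I go to the product end and check where H8 and C1 now sit. There at 98% of the stretch of the path in which the bonds change the electronic energy at B3LYP-D3(BJ)/def2-SVP in the gas phase is 30.6 kcal/mol above the complex of the two partners, with C4-C1 at 1.48 Å (bond order 0.98), O6-H8 at 0.99 Å (0.70), C7-C1 at 2.37 Å (0.08), O8-H8 at 1.55 Å (0.16).

What is left is the height of the climb. The path's own top corresponds to a barrier in electronic energy above the complex of the two partners at B3LYP-D3(BJ)/def2-SVP in the gas phase that comes to 52.7 kcal/mol. A single-point energy on the same geometries yields a barrier in electronic energy above the complex of the two partners at ωB97M-V/def2-TZVP//B3LYP-D3(BJ)/def2-SVP in the gas phase that comes to 60.5 kcal/mol. For the height, the blind forecast of 50.0 kcal/mol for the barrier in electronic energy above the complex of the two partners at B3LYP-D3(BJ)/def2-SVP in the gas phase came out 2.7 kcal/mol too low.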